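`COC(OC)[C:8](=[C:10]=[O:6])[C:7](C)=[O:4].C[CH:3]=[O:5]`

Start with the structures as drawn. In the first molecule, C8 carries a dimethoxymethyl group and stands between two carbons: the ketene carbon C10, double-bonded to O6, and C7, which holds a methyl group and the carbonyl oxygen O4. In acetaldehyde, C3 carries a methyl group and a hydrogen and is double-bonded to O5. The reaction as drawn is `COC(OC)[C:8](=[C:10]=[O:6])[C:7](C)=[O:4].C[CH:3]=[O:5]>>COC(OC)[C:8]1=[C:7](C)[O:4][C@H:3](C)[O:5][C:10]1=[O:6]`.

The step drawn here, read from left to right, is a [4+2] cycloaddition of an alpha-oxoketene with a carbonyl compound to a 1,3-dioxin-4-one.

Two bonds form, O4-C3 and C10-O5. C7-C8 rises to a double bond, while O4-C7, C8-C10 and C3-O5 each drop to a single bond. The molecule on the right, `COC(OC)C1=C(C)O[C@H](C)OC1=O`, holds a six-membered ring.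

From these structures the forecaster reasoned that the lone pair of O5 should attack the electron-poor ketene carbon C10 readily. O4 was expected to be a weaker nucleophile and C3 only moderately electrophilic, so O4-C3 should form mainly beyond the transition state. The forecaster concluded that C10-O5 would change before O4-C3. It judged that the transition state would be early, since the second new bond should still be long there. It reasoned that the path would run in one stage, with no intermediate on it. The forecaster argued that additions of this kind to simple aldehydes should be facile.

For what comes next, energies are given in electronic energy at B3LYP-D3(BJ)/def2-SVP in the gas phase, unless something else is named, and a barrier is counted from the complex of the two partners. Bond orders are Wiberg bond orders in the IAO basis.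

Where does the transition state lie? The transition state lies at 31% of the stretch of the path in which the bonds change. The blind forecast that the transition state would be early holds: judged by how far the bond changes have come, the transition state is early.

The atoms to look at there are O4 and C3, then C10 and O5. For these two bonds the calculation finds that at 31% of the stretch of the path in which the bonds change the electronic energy at B3LYP-D3(BJ)/def2-SVP in the gas phase is 9.0 kcal/mol above the complex of the two partners, with O4-C3 at 2.26 Å (bond order 0.13), C10-O5 at 2.09 Å (0.21).

How high is that saddle point? It carries a barrier of 9.0 kcal/mol in electronic energy above the complex of the two partners at B3LYP-D3(BJ)/def2-SVP in the gas phase. Beside it stands a barrier of 11.2 kcal/mol in electronic energy above the complex of the two partners at ωB97M-V/def2-TZVP//B3LYP-D3(BJ)/def2-SVP in the gas phase. On the figure itself, the blind forecast of 13.0 kcal/mol for the barrier in electronic energy above the complex of the two partners at B3LYP-D3(BJ)/def2-SVP in the gas phase lies 4.0 kcal/mol over the calculated value.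

Do C10-O5 and O4-C3 change in one sweep or one after the other? The blind forecast that C10-O5 would change before O4-C3 along the path has the numbers leaning its way: they put C10-O5 ahead, though not by enough on every measure for a firm call.

What shape has the path as a whole? The forecast that the path would run in one stage does not hold: the path runs in two stages through a single transition state, with no minimum between them.

Then the bonds to look at are again O4-C3 and C10-O5, and at 76% of the stretch of the path in which the bonds change the electronic energy at B3LYP-D3(BJ)/def2-SVP in the gas phase is 7.2 kcal/mol below the complex of the two partners, with O4-C3 at 1.72 Å (bond order 0.65), C10-O5 at 1.54 Å (0.76).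

The point at 76% of that stretch is not the path's end: its energy stands 19.4 kcal/mol above the minimum at the product end of the path. The step shows a -26.6 kcal/mol reaction energy in electronic energy between the minima at the two ends of the path at B3LYP-D3(BJ)/def2-SVP in the gas phase.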